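On seeing `COC(=O)C[N:8]=[N+:2]=[N-:5].C/[CH:6]=[CH:3]/[N+](=O)[O-]>>COC(=O)C[N:8]1[N:2]=[N:5][C@H:3]([N+](=O)[O-])[C@H:6]1C`, the forecaster thought at once of the nitro group on C3.

As drawn, from left to right, this step is a 1,3-dipolar cycloaddition of an azide to an alkene.

Here partner A is `COC(=O)C[N:8]=[N+:2]=[N-:5]`, which bears N2, N5 and N8, and partner B is `C/[CH:6]=[CH:3]/[N+](=O)[O-]`, which bears C3 and C6. Read the drawing the way you would read any scheme. Partner A is a short chain: the ester group, a methylene carbon, then N8, N2 and N5 in a row. Partner B is a two-carbon alkene with the methyl group on C6 and the nitro group on C3. Two bonds form, N8-C6 and N5-C3, and N8-N2 and C6-C3 each drop to a single bond. The drawn product has a five-membered ring, with the ester chain on N8, the methyl group on C6 and the nitro group on C3.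

The forecaster reasoned, mistakenly on both counts, that the nitro group would make C3 the electron-poor end of the alkene, and that N5 would be the nucleophilic end of the azide; those ends are in fact the far carbon, C6, and the substituted nitrogen, N8. It reasoned that the partners would suit each other in a normal-demand sense, so the two new bonds should grow unevenly. It expected N5-C3 to be the tighter bond at the transition state and N8-C6 the looser one. The forecaster argued that the methyl group on C6 and the chain on N8 would hold N8-C6 back. The forecaster assumed that an azide adding to a plain alkene would be slow. The forecaster expected the nitro group to make up for this only in part. The barrier should therefore lie below that of a plain alkene and above those of strongly polarized partners. The forecaster judged that both forming bonds would still be stretched at the transition state. It reasoned that the ring would still be open there and that the step would release energy. From that the forecaster concluded that the transition state would come early.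

Now to the calculation, taking the questions in turn: how high the climb is, what the forming bonds look like, and where the top sits. For all of this, here the level is ωB97M-V/def2-TZVP//B3LYP-D3(BJ)/def2-SVP in the gas phase, energies are told in electronic energy with zero-point energy and a barrier is measured from the separated molecules, save where something else is named. The path runs in one stage.

A first figure for the climb is a barrier that comes to 8.1 kcal/mol above the separated molecules, in electronic energy at B3LYP-D3(BJ)/def2-SVP in the gas phase. The figure to use from here on is a barrier that comes to 16.1 kcal/mol above the separated molecules, in electronic energy with zero-point energy at ωB97M-V/def2-TZVP//B3LYP-D3(BJ)/def2-SVP in the gas phase. The blind forecast of 19.0 kcal/mol for the barrier in electronic energy with zero-point energy above the separated molecules at ωB97M-V/def2-TZVP//B3LYP-D3(BJ)/def2-SVP in the gas phase turned out 2.9 kcal/mol too high. For the whole step, the calculation has a reaction energy of -25.8 kcal/mol between the separate, relaxed molecules of the two sides, in electronic energy with zero-point energy at ωB97M-V/def2-TZVP//B3LYP-D3(BJ)/def2-SVP in the gas phase.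

On to the geometry at the top of the climb. The optimised structure has N8-C6 at 2.02 Å at the transition state. The forecast of 2.40 Å for N8-C6 turned out 0.38 Å too long. The other forming bond appears as N5-C3 at 2.24 Å. The forecast of 2.15 Å for N5-C3 turned out 0.09 Å too short, which counts as a hit. In the finished ring the two bonds stand as N8-C6 at 1.48 Å at the product end of the path and N5-C3 at 1.48 Å.

What does it cost to bring the two molecules into that shape? Reshaping the azide side takes 21.4 kcal/mol of electronic energy to distort partner A into its transition-state shape at B3LYP-D3(BJ)/def2-SVP in the gas phase. The alkene side asks for 9.8 kcal/mol of electronic energy to distort partner B into its transition-state shape at B3LYP-D3(BJ)/def2-SVP in the gas phase. Against these stands an electronic interaction energy of -23.0 kcal/mol between the two distorted partners at the transition state at B3LYP-D3(BJ)/def2-SVP in the gas phase.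

Last comes the question of where on the path the top sits. As a yardstick, by bond order is meant the Wiberg bond order in the IAO basis, by charge the IAO charge, at B3LYP-D3(BJ)/def2-SVP. Among the bonds already present in the partners, the transition state has N8-N2 with a bond order of 1.39 at the transition state, C6-C3 with a bond order of 1.44 and N2-N5 with a bond order of 2.16. The new bonds show N8-C6 with a bond order of 0.41 and N5-C3 with a bond order of 0.30. The step has a synchronicity of 0.83 at the transition state. N8-C6 stands at 42% of its change in bond order at the transition state, and N5-C3 stands at 30% of its change in bond order. On average the two forming bonds stand at 36% of their change in bond order. The blind forecast that the transition state would be early holds: the transition state is early.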